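`Cl[C:5]1=[CH:6][CH2:1][CH2:3]1`

Start with what the drawing gives you: a single chlorine atom on C5, one of the two carbons of the ring's double bond, and only hydrogen on every other carbon. Here is the reaction as drawn: `Cl[C:5]1=[CH:6][CH2:1][CH2:3]1>>Cl[C:5]([CH:6]=[CH2:1])=[CH2:3]`. As drawn, from left to right, this step is an electrocyclic ring opening of a cyclobutene.

What exactly is the reactant, `Cl[C:5]1=[CH:6][CH2:1][CH2:3]1`? You have a ring of four carbons, and going round it you meet C5, C6, C1 and C3. C5 and C6 share the double bond. C5 bears the chlorine and is bonded to C3. C6 bears one hydrogen and is bonded to C1. C1 and C3 each bear two hydrogens, and a single bond joins them.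

What stands next to the two ends of that single bond? C3 sits beside the carbon with the chlorine, while C1 sits beside the carbon with the hydrogen. The two ends of the bond therefore have different neighbours.

Which bonds change? C1-C3 breaks, and the ring opens there. C1-C6 rises to a double bond. C5-C3 rises to a double bond. C6-C5 drops to a single bond. Does any atom change its place outside the carbon skeleton? No: each hydrogen stays on its carbon, and the chlorine stays on C5.

What do you have at the end? The product, `[CH2:1]=[CH:6][C:5](=[CH2:3])Cl`, is an open chain of four carbons, a diene with two new double bonds. C1 and C3 are now its methylene ends, and the chlorine stands on the inner carbon C5.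

Counted from the reactant at its lowest located minimum: electronic energies, gas phase, geometries from B3LYP-D3(BJ)/def2-SVP throughout. Between B3LYP/def2-SVP and B3LYP-D3(BJ)/def2-SVP this step's barrier moves by -0.5 kcal/mol: from 36.4 kcal/mol to 35.9 kcal/mol. Eight of ten of the 208 steps of its class computed alike show a move between -1.0 kcal/mol and +0.1 kcal/mol, with a median of -0.7 kcal/mol: this step lies inside that span. Add the class's median to a barrier at B3LYP/def2-SVP: in eight of ten or more of these steps the sum lay within 0.8 kcal/mol of the barrier at B3LYP-D3(BJ)/def2-SVP; on a next step of the class allow for as much. Held against this step: the sum, 35.7 kcal/mol, lies 0.2 kcal/mol from the barrier at B3LYP-D3(BJ)/def2-SVP, 35.9 kcal/mol: inside the allowance.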